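Let us put on the board what the forecaster could see, and what it could not. It had the allyl aryl ether `[CH2:1]=[CH:7][CH2:4][O:5][c:3]1cc[cH:11][c:2](CC)[cH:9]1`, the dienone `C=CC[C@H]1C(=O)C=CC=C1CC`, the list of bonds that change, and the word boat for the arrangement at the saddle point. It had no energy, no distance and no bond order.

We read the drawing ourselves for a moment. O5 links ring carbon C3 to the allyl methylene C4. The allyl chain runs on through C7 to the terminal carbon C1. C9 is the ring carbon next to C3, and on its other side it is joined to C2, which bears the ethyl group. In this step C9-C1 forms and O5-C4 breaks. C3-O5 rises to a double bond, and so does C4-C7, while C7-C1 drops to a single bond. The six atoms C9, C1, C7, C4, O5 and C3 make up the ring in which all this happens, and C2 and C11 lie outside it.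

Now the reasoning from the structures alone. The forecaster reasoned that the ring gives up its cyclic conjugation in the product, so that the step should not release much energy. It reasoned that the saddle point would therefore lie midway between the two ends. The forecaster thought that the ethyl group beside the attacked carbon would push the barrier up somewhat. It thought that a boat would cost more than a chair, because of eclipsing and poorer orbital alignment. The forecaster expected both changing bonds to be long at the saddle point.

We turn to the geometry. At the optimised saddle point we find a C9-C1 distance of 2.27 Å at the transition state. The forecast of 2.25 Å for C9-C1 came out 0.02 Å too short, which counts as a hit. The ether bond starts from an O5-C4 distance of 1.42 Å at the reactant end of the path, and the saddle point shows an O5-C4 distance of 2.18 Å at the transition state. For this bond, the forecast of 2.15 Å for O5-C4 came out 0.03 Å too short, which counts as a hit.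

How high is the climb? A word on conventions before we write it down: unless something else is named, an energy here is an electronic energy at B3LYP-D3(BJ)/def2-TZVP on geometries from B3LYP-D3(BJ)/def2-SVP in the gas phase, and a barrier is counted from the reactant at its lowest located minimum. The calculation arrives at a barrier in electronic energy above the reactant at its lowest located minimum at B3LYP-D3(BJ)/def2-TZVP//B3LYP-D3(BJ)/def2-SVP in the gas phase that comes to 34.8 kcal/mol. On the energy, then, the blind forecast of 38.0 kcal/mol for the barrier in electronic energy above the reactant at its lowest located minimum at B3LYP-D3(BJ)/def2-TZVP//B3LYP-D3(BJ)/def2-SVP in the gas phase came out 3.2 kcal/mol too high.

What remains is where the saddle point sits along the path. One more convention: the bond orders are of Wiberg's kind, in the IAO basis and the charges are IAO charges, at B3LYP-D3(BJ)/def2-SVP. By that count C9-C1 has made 36% of its change in bond order at the transition state, and O5-C4 has made 72% of its change in bond order. We also note that on average the two forming and breaking bonds stand at 54% of their change in bond order. As to the position, the blind forecast that the transition state would be central holds: the saddle point is central. On the same geometries the more reliable ωB97M-V/def2-TZVP gives this step a barrier of 43.9 kcal/mol.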